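`C/[N:6]=[N+:4](\C)[N-:5]c1ccccc1.Cl[C:1]#[CH:7]>>C[N:6]1[N:4](C)[N:5](c2ccccc2)[CH:7]=[C:1]1Cl`

`C/[N:6]=[N+:4](\C)[N-:5]c1cccc(F)c1.Cl[C:1]#[CH:7]>>C[N:6]1[N:4](C)[N:5](c2cccc(F)c2)[CH:7]=[C:1]1Cl`

One class holds both reactions shown: taken from left to right as drawn, either one is a 1,3-dipolar cycloaddition of an azimine to an alkyne.

Same in both the phenyl member and the 3-fluorophenyl member: the left-hand side holds two molecules, an azimine with its chain of three nitrogens, N6, N4 and N5, and an alkyne with chlorine on C1 and hydrogen on C7. N6 and N4 each carry a methyl group. In the chain, N6-N4 is drawn as a double bond, N4 bears a formal plus charge and N5 a formal minus charge. C1-C7 is drawn as a triple bond.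

The right-hand side is a single molecule, a five-membered ring running N6, N4, N5, C7, C1, with no formal charges. Two bonds are new there: N6-C1 and N5-C7, and they close the ring. N6-N4 drops to a single bond, and C1-C7 is a double bond in the ring. No pair of atoms bonded on the left comes apart on the right.

The one changed group is the aryl ring on N5: plain phenyl in the phenyl member, and a ring with one fluorine in the 3-fluorophenyl member. On both sides that ring sits directly on N5, an atom whose bonds change. The fluorine stands on the ring's meta carbon, counted from the carbon bonded to N5, so it sits on none of the atoms whose bonds change and on no neighbour of one.

A difference of 1.0 kcal/mol or less is too close to call; above that, the lower reaction energy is the more negative or less positive one; only the medium changes; the reaction energies stay electronic and at B3LYP-D3(BJ)/def2-SVP; either member's reaction energy is a difference between the separate, relaxed molecules of the two sides: right-hand side less left-hand side; the structures of reactants and products were optimised once, in the gas phase, and both media use them.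

Taken in the gas phase, the reaction energy is -61.5 kcal/mol in the phenyl member's case and -71.9 kcal/mol in the 3-fluorophenyl member's: a difference of 10.4 kcal/mol, and the 3-fluorophenyl member lies lower.

The phenyl member's reaction energy in a conductor-like polarizable continuum model of toluene amounts to -59.2 kcal/mol, the 3-fluorophenyl member's to -67.6 kcal/mol: a difference of 8.4 kcal/mol, and the 3-fluorophenyl member lies lower.

Run the 3-fluorophenyl member's reaction forwards and the phenyl member's backwards, on paper: the energy of that exchange is the 3-fluorophenyl member's reaction energy less the phenyl member's.

On going from the gas phase to the conductor-like model of toluene the reaction energy of the phenyl member shifts by +2.3 kcal/mol, the one of the 3-fluorophenyl member by +4.3 kcal/mol: the difference goes from -10.4 kcal/mol to -8.4 kcal/mol, a change of 2.0 kcal/mol.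

From 377 reactions of this class 570 pairs were formed and counted: signs aside, the median is 3.7 kcal/mol for a reaction energy's shift and 0.8 kcal/mol for a difference's change, and 1.7 kcal/mol bounds the change in eight pairs out of ten; 447 pairs can be ranked in the gas phase, and in the conductor-like model of toluene the ranking is unchanged in 423, reversed in none and lost, as too close, in 24; that count includes this pair.

For one more pair from the class, the difference in the conductor-like model of toluene can be put equal to the one in the gas phase, a rule that is off by 1.7 kcal/mol or less eight times out of ten; in 423 of the 447 ranked pairs the lower member stays the same; the 0.8 kcal/mol of a difference compares with 3.7 kcal/mol for a reaction energy on its own: at least double; agreement between the two settings is counted; the accuracy of the continuum model is a separate matter.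

In this pair the difference changes by 2.0 kcal/mol, outside the rule's 1.7 kcal/mol; and the 3-fluorophenyl member keeps the lower reaction energy from the gas phase to the conductor-like model of toluene.

How often such an estimate holds was counted on some computed cases of the class; for further cases it may hold less often.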